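Note to self, one step: `c1ccc2c(/C=C3\Oc4c([c:9]([cH:6][c:7](c4)[O:3][CH2:1][CH:5]=[CH2:10])O)C3=O)c([nH]c2c1)-c1ccccc1>>C1(=O)/C(OC2=C[C:7](=[O:3])[C@@H:6]([CH2:10][CH:5]=[CH2:1])[C:9](O)=C21)=C/c1c(-c2ccccc2)[nH]c2c1cccc2`.

The forecaster thought the six-membered ring carrying C7, C6 and C9 would stop being a benzene ring in the product, and it reasoned that the step would have to pay for that loss. The change drawn is a Claisen shift of an allyl aryl ether.

Reading the drawing: in the reactant O3 joins ring carbon C7 to the allyl group through C1, and C10 is the terminal alkene carbon of that group. C6 is the ring CH between C7 and C9, and C9 carries a hydroxyl group. In the product C10-C6 forms and C1-O3 breaks. O3-C7 rises to a double bond, giving a ketone on C7. C7-C6 and C6-C9 each drop to a single bond. In the allyl part C5-C1 becomes double and C10-C5 turns into a single bond.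

The forecaster judged C6 to be the most electron-rich ring position. It reasoned that the hydroxyl group should help C6 attack C10. The forecaster argued that C9 would take on enol character in the product, with conjugation into the neighbouring ring ketone. That arrangement should lower the barrier slightly and make the loss of the benzene ring less costly.

For the geometry, the forecaster pictured a transition state with the allyl fragment held between oxygen and ring carbon. It reasoned that a product of higher energy would make that transition state fairly late for the carbon-oxygen cleavage. It expected C1-O3 to be stretched and C10-C6 to remain the longer of the two.

Now the calculation. Both energies and geometries were computed with OrbMol v2, a neural network potential. The zero is the reactant-side minimum, with gas-phase electronic energy, where nothing else is named.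

The calculation assigns this step a barrier of 36.7 kcal/mol. The blind forecast of 34.0 kcal/mol for the barrier proved 2.7 kcal/mol too low. The barrier is that of one initial conformer.

Next comes a reaction energy of 3.8 kcal/mol from one end of the path to the other.

On to the bonds themselves. The bond orders are Wiberg's, taken from GFN2-xTB. The saddle point has a bond order of 0.33 for C10-C6 at the saddle beside a bond order of 0.36 for C1-O3. Around C7 and C6 it has a bond order of 1.19 for C7-C6, a bond order of 1.24 for C6-C9 and a bond order of 1.41 for O3-C7. In the allyl fragment it has a bond order of 1.44 for C5-C1 and a bond order of 1.49 for C10-C5.

Then the lengths, taking the new carbon-carbon bond in the product: the optimised structure has C10-C6 at 1.56 Å at the path's product end. The saddle point shows C10-C6 measuring 2.18 Å at the saddle point. The guess of 2.35 Å for C10-C6 proved 0.17 Å too long.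

The carbon-oxygen bond in the reactant appears as C1-O3 measuring 1.43 Å in the path's first minimum. The saddle point has a C1-O3 distance of 2.01 Å at the saddle point. The guess of 2.15 Å for C1-O3 came out 0.14 Å too long. The potential approximates ωB97M-V with def2-TZVPD. A correction fitted to DFT on similar steps lowered the energy of the saddle point by three tenths of a kcal/mol.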